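`Cl/[CH:5]=[CH:6]/[CH:3]=[O:1].CCO[CH:9]=[C:7](C)C`

Notes to self, one saddle point, many barriers. The bonds change in a ring of six atoms: O1, C3, C6, C5, C7 and C9. The step as drawn: `Cl/[CH:5]=[CH:6]/[CH:3]=[O:1].CCO[CH:9]=[C:7](C)C>>CCO[C@@H:9]1[O:1][CH:3]=[CH:6][C@@H:5](Cl)[C:7]1(C)C`. The step drawn here, read from left to right, is a hetero-Diels-Alder reaction of a heterodiene with an alkene.

Reading the drawing: C5 carries the chlorine, C9 carries the ethoxy group and C7 carries two methyl groups. Two bonds form, C5-C7 and O1-C9. C3-O1 drops to a single bond, C5-C6 drops to a single bond, C7-C9 drops to a single bond, and C6-C3 rises to a double bond. The transition state is exo, with ethoxy as the reference group.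

How high is the climb to this saddle point? And which number deserves the name "the barrier"? Unless something else is named, an energy here is an electronic energy at ωB97M-V/def2-TZVP on geometries from B3LYP-D3(BJ)/def2-SVP in the gas phase and a barrier is counted from the separated molecules. The starting value for this step is a barrier of 17.5 kcal/mol at ωB97M-V/def2-TZVP//B3LYP-D3(BJ)/def2-SVP in the gas phase, in electronic energy, above the separated molecules.

Now the kinds of energy, one at a time. Next comes a barrier of 19.6 kcal/mol at ωB97M-V/def2-TZVP//B3LYP-D3(BJ)/def2-SVP in the gas phase, in electronic energy with zero-point energy, above the separated molecules. Enthalpy gives a barrier of 18.6 kcal/mol at ωB97M-V/def2-TZVP//B3LYP-D3(BJ)/def2-SVP in the gas phase, in enthalpy, above the separated molecules. Free energy gives a barrier of 33.7 kcal/mol at ωB97M-V/def2-TZVP//B3LYP-D3(BJ)/def2-SVP in the gas phase, in free energy (harmonic, 1 atm), above the separated molecules.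

Reminder on the soft vibrations: the treatment of low modes after Grimme places each vibration's entropy between that of a harmonic oscillator and that of a free rotor, closer to the rotor the softer the vibration, while zero-point energy and enthalpy stay harmonic. With that treatment, the step has a barrier of 34.0 kcal/mol at ωB97M-V/def2-TZVP//B3LYP-D3(BJ)/def2-SVP in the gas phase, in free energy (low modes after Grimme, 1 atm), above the separated molecules.

The standard state is the remaining switch. The harmonic treatment gives a barrier of 31.8 kcal/mol at ωB97M-V/def2-TZVP//B3LYP-D3(BJ)/def2-SVP in the gas phase, in free energy (harmonic, 1 M), above the separated molecules. The low modes after Grimme give a barrier of 32.1 kcal/mol at ωB97M-V/def2-TZVP//B3LYP-D3(BJ)/def2-SVP in the gas phase, in free energy (low modes after Grimme, 1 M), above the separated molecules.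

The same comparison also works as shifts. For the first term, at B3LYP-D3(BJ)/def2-SVP in the gas phase, electronic energy with zero-point energy in place of electronic energy raises the barrier, counted from the separated molecules, by 2.1 kcal/mol. For the second, at B3LYP-D3(BJ)/def2-SVP in the gas phase, enthalpy in place of electronic energy raises the barrier, counted from the separated molecules, by 1.1 kcal/mol. For the free energy with Grimme's low modes, at B3LYP-D3(BJ)/def2-SVP in the gas phase, free energy (low modes after Grimme, 1 atm) in place of electronic energy raises the barrier, counted from the separated molecules, by 16.5 kcal/mol.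

What about the method, with the geometries held as they are? Side by side, the barrier in electronic energy above the separated molecules in the gas phase, always with the saddle point and the minima on both sides as optimised at B3LYP-D3(BJ)/def2-SVP, comes to 9.6 kcal/mol at B3LYP-D3(BJ)/def2-SVP, 11.0 kcal/mol at B3LYP-D3(BJ)/6-31G(d), 15.4 kcal/mol at B3LYP-D3(BJ)/def2-TZVP, 19.8 kcal/mol at ωB97X-D/def2-TZVP and 17.5 kcal/mol at ωB97M-V/def2-TZVP.

Now each one against the geometry's own level. For the double-zeta Pople basis, going from B3LYP-D3(BJ)/def2-SVP to B3LYP-D3(BJ)/6-31G(d)//B3LYP-D3(BJ)/def2-SVP, in electronic energy in the gas phase, raises the barrier, counted from the separated molecules, by 1.4 kcal/mol. For the triple-zeta basis, going from B3LYP-D3(BJ)/def2-SVP to B3LYP-D3(BJ)/def2-TZVP//B3LYP-D3(BJ)/def2-SVP, in electronic energy in the gas phase, raises the barrier, counted from the separated molecules, by 5.8 kcal/mol. For the other functional, going from B3LYP-D3(BJ)/def2-SVP to ωB97X-D/def2-TZVP//B3LYP-D3(BJ)/def2-SVP, in electronic energy in the gas phase, raises the barrier, counted from the separated molecules, by 10.2 kcal/mol.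

Where does the step lead? It ends in `CCO[C@@H]1OC=C[C@@H](Cl)C1(C)C`. The calculation finds a -31.9 kcal/mol reaction energy at ωB97M-V/def2-TZVP//B3LYP-D3(BJ)/def2-SVP in the gas phase, in electronic energy, between the minima at the two ends of the path. It also finds a -26.5 kcal/mol reaction energy at B3LYP-D3(BJ)/def2-SVP in the gas phase, in electronic energy, between the minima at the two ends of the path.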